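Faced with `CC(=O)[N-:1]/[N+:4](C)=[N:2]/C.CO[C:8](C)=[CH2:3]>>CO[C@@:8]1(C)[N:1](C(C)=O)[N:4](C)[N:2](C)[CH2:3]1`, the forecaster thought of a dipole of three nitrogens adding across the carbon-carbon double bond of an enol ether.

The step drawn here, read from left to right, is a 1,3-dipolar cycloaddition of an azimine to an alkene.

Partner A is `C/[N:2]=[N+:4](\C)[N-:1]C(C)=O`, which bears N1, N2 and N4, and partner B is `[CH2:3]=[C:8](C)OC`, which bears C3 and C8. N1 bears the acetyl group and the formal negative charge, N4 is the middle atom with the formal positive charge, and N2 and N4 each bear a methyl group. C8 bears the methoxy group and a methyl group, and C3 is the methylene end. Two bonds form, N2-C3 and N1-C8. The product holds a five-membered ring of three nitrogens and two carbons.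

How long should the two new bonds be at the transition state? The forecaster concluded that the alkene would be electron rich. It reasoned that the methoxy group would push density onto C3. It also reasoned that C8 would be able to bear positive charge once C3 began to bond. On the other side, N2 should be the electron-poor terminus beside the positive N4. The forecaster argued that N1 would hold the delocalized negative charge and act as the amide-like end. The forecaster expected N2-C3 to be clearly shorter than N1-C8 at the transition state.

How high should the barrier be? The forecaster judged azimines to be reactive dipoles with a small orbital gap to the alkene. It thought an enol ether would be a very willing partner. Such a pair should face a low barrier from the separated molecules.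

Where on the path should the saddle point sit? The forecaster reasoned that a low barrier and a strongly exothermic step would place it early. Both forming bonds should still be long at that point.

The lengths come first. The path ends with N2-C3 at 1.45 Å at the product end of the path, and the optimised saddle point has N2-C3 at 2.02 Å at the transition state. The forecast of 2.15 Å for N2-C3 is 0.13 Å longer than the calculated value and counts as a hit.

The bond from N1 to C8 is the next to ask about. Here the path ends with N1-C8 at 1.48 Å at the product end of the path, and the saddle point has N1-C8 at 2.25 Å at the transition state. The forecast of 2.45 Å for N1-C8 is 0.20 Å longer than the calculated value.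

Which pair of frontier orbitals stands closest? The calculation places the HOMO of partner B at -6.1 eV at B3LYP-D3(BJ)/def2-SVP and the LUMO of partner A at -2.1 eV at B3LYP-D3(BJ)/def2-SVP. The gap from the HOMO of partner B to the LUMO of partner A at B3LYP-D3(BJ)/def2-SVP, 4.1 eV, is smaller than the gap from the HOMO of partner A to the LUMO of partner B at B3LYP-D3(BJ)/def2-SVP, 7.4 eV.

What does the climb cost? Energies are given in electronic energy at PBE0-D3(BJ)/def2-TZVP//B3LYP-D3(BJ)/def2-SVP in the gas phase, unless something else is named, and a barrier is counted from the separated molecules. The 11.4 kcal/mol of electronic energy to distort partner A, the 12.5 kcal/mol of electronic energy to distort partner B and the electronic interaction energy of -18.0 kcal/mol between them add up to the barrier of 5.9 kcal/mol in electronic energy above the separated molecules at B3LYP-D3(BJ)/def2-SVP in the gas phase. On the same geometry the calculation also has a barrier in electronic energy above the separated molecules at PBE0-D3(BJ)/def2-TZVP//B3LYP-D3(BJ)/def2-SVP in the gas phase that comes to 11.4 kcal/mol. The blind forecast of 13.0 kcal/mol for the barrier in electronic energy above the separated molecules at PBE0-D3(BJ)/def2-TZVP//B3LYP-D3(BJ)/def2-SVP in the gas phase lies 1.6 kcal/mol over the calculated value and counts as a hit.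

And what waits at the far end of the path? Between the two sides stands a reaction energy of -41.4 kcal/mol in electronic energy between the separate, relaxed molecules of the two sides at PBE0-D3(BJ)/def2-TZVP//B3LYP-D3(BJ)/def2-SVP in the gas phase.

The last question concerns the look of the saddle point. Charges are IAO charges and bond orders are Wiberg bond orders in the IAO basis, at B3LYP-D3(BJ)/def2-SVP. For the forming bonds the calculation has a bond order of 0.46 for N2-C3 at the transition state and a bond order of 0.27 for N1-C8. Inside the partners the same structure has a bond order of 1.31 for N2-N4 and a bond order of 1.37 for C3-C8. Between the partners, partner B has given up 0.17 e of charge at the transition state, and partner A has taken up 0.17 e of charge at the transition state. The path has a single stage. N2-C3 has made 46% of its change in bond order at the transition state, and N1-C8 has made 29% of its change in bond order. The two forming bonds have made 38% of their change in bond order on average. The blind forecast that the transition state would be early holds: the saddle point is early.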